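Note to self on one step: `N(c1sccc1C(=O)OC[CH:3]=[CH2:1])C([C@H]1NCCC1)=O.c1c([C:6]#[N+:5][O-:9])ccc(c1)F>>Fc1ccc([C:6]2[CH2:1][C@H:3]([O:9][N:5]=2)COC(=O)c2c(scc2)NC([C@H]2NCCC2)=O)cc1`.

The forecaster thought that both new bonds would form in one step, at unequal rates.

Reading the drawing comes next. C1 and C3 are the two carbons of the terminal alkene in the substrate, and C3 carries the methylene group tied to the ester oxygen. In the fluorophenyl nitrile oxide, C6 bears the ring and is triple-bonded to N5, and N5 is bonded to O9, with a formal plus on N5 and a formal minus on O9. The product carries a five-membered ring, drawn with one ring oxygen and one ring nitrogen. In the product, C1-C6 and C3-O9 are new bonds, C1-C3 is a single bond and C6-N5 is a double bond.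

As drawn, the step is a cycloaddition of a nitrile oxide to a terminal alkene.

The forecaster expected the terminal carbon C1 to carry the larger orbital coefficient and to bond to C6 ahead of the other bond. It reasoned that the ester-linked methylene group on C3 should make C3 meet O9 later. The forecaster expected an early and fairly loose transition state since the reaction should be strongly exothermic. It expected the forming carbon-oxygen bond to be longer than the forming carbon-carbon bond.

For the barrier, the forecaster reasoned that bending the nitrile oxide at C6 and N5 should be the main cost. It judged that the alkene should count as unactivated because a methylene group should separate the ester group from it. The forecaster reasoned that the fluorophenyl group should change the reactivity only slightly. It reasoned that simple alkenes with aryl nitrile oxides should give the reference barrier. It thought that the polar amide, amine and ester groups of the substrate could attract the dipole at the saddle point. It reasoned that this attraction should bring the value under that reference.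

The origin of both energies and geometries is OrbMol v2, a neural network potential. The potential stands in for ωB97M-V with def2-TZVPD. Geometries and energies both carry a correction from a small network taught on similar steps at the potential's target DFT level. Note that values are gas-phase electronic energy, counted from the separate molecules.

The climb comes out as a 6.0 kcal/mol barrier. The blind forecast of 10.0 kcal/mol for the barrier lies 4.0 kcal/mol over the calculated value. The overall balance of the step is a reaction energy of -59.1 kcal/mol between the separated, relaxed molecules of both sides. One starting conformer underlies the barrier.

Now the bonds. Note also that bond orders (Wiberg) and charges are from GFN2-xTB. Among the bonds already present in the reactants, the computation yields C1-C3 with a bond order of 1.70 at the transition state, alongside C6-N5 with a bond order of 2.06 and N5-O9 with a bond order of 1.37. The same picture has C1-C6 with a bond order of 0.26 and C3-O9 with a bond order of 0.18.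

The finished ring has C1-C6 at 1.51 Å at the product end of the path and C3-O9 at 1.44 Å at the path's end.

For the carbon-carbon bond, the computed structure has a C1-C6 separation of 2.17 Å at the saddle point. The forecast of 2.25 Å for C1-C6 is 0.08 Å longer than the calculated value. For the carbon-oxygen bond, the computed geometry has C3-O9 of length 2.31 Å at the saddle point. The forecast of 2.42 Å for C3-O9 is 0.11 Å longer than the calculated value.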